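A: Take the step as drawn: `CC(C)O/[C:6]([CH:8]=[CH2:4])=[CH:2]/[CH:7]=[C:1]=O>>CC(C)O[C:6]1=[CH:8][CH2:4][C:1](=O)[CH:7]=[CH:2]1`. C6 carries the isopropoxy group and a vinyl group, whose far end is the methylene carbon C4. At the other end of the chain stands C1, the ketene carbon with its oxygen, and C7 next to it carries one hydrogen.

B: What sits between them?

A: C2, a carbon with one hydrogen, doubly bonded to C6 and singly bonded to C7. Read from C4, the chain runs C4, C8, C6, C2, C7, C1, with double and single bonds alternating and one further double bond, to oxygen, on C1.

B: And the geometry drawn at the C2-C6 double bond?

A: As drawn, the isopropoxy group stands trans to C7 on that double bond, and the vinyl group stands cis to C7. The chain ends C1 and C4 therefore lie on one side of it.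

B: Which bond is new?

A: C1-C4 forms, and it closes a ring of six carbons: C1, C7, C2, C6, C8 and C4.

B: Does anything break, or does any hydrogen move?

A: Nothing breaks, and no hydrogen moves: C4 is a methylene carbon on both sides of the arrow. C8-C4, C2-C6 and C1-C7 each drop to a single bond, while C6-C8 and C7-C2 each rise to a double bond.

B: What does C1 look like in the product?

A: It is a ketone carbon, bonded to C7 and C4, and it keeps its double bond to oxygen. C6 keeps the isopropoxy group and now has its double bond to C8. The product as drawn is `CC(C)OC1=CCC(=O)C=C1`.

B: How high is the barrier to that ring closure?

A: No structure was relaxed in a solvent: each number there rests on single points at the gas-phase geometries and is set against the gas phase; energies are electronic, at B3LYP-D3(BJ)/def2-SVP, the barrier counted from the minimum at the reactant end of the path; 0.5 kcal/mol or less counts as about the same. The calculation gives this ring closure a barrier of 8.5 kcal/mol in the gas phase.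

B: The new bond joins C1 to C4, the two ends of the chain.

A: In the conductor-like model acetonitrile lowers the barrier by 0.6 kcal/mol and toluene lowers it by 0.3 kcal/mol: the second counts as about the same as in the gas phase.

B: C2 and C7 each keep their one hydrogen on both sides of the arrow.

A: In SMD acetonitrile lowers the barrier by 0.8 kcal/mol and toluene lowers it by 0.6 kcal/mol. For each solvent the two continuum models, the conductor-like one and SMD, give barriers within 0.5 kcal/mol of each other. The charges are IAO charges.

B: The labelled atoms are C1, C2, C4, C6, C7 and C8, the ring carbons of the product as drawn; at them C1-C4 forms, C7-C2 and C6-C8 rise to double bonds, and C1-C7, C2-C6 and C8-C4 drop to single bonds.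

A: Signs aside, the labelled atoms bear 0.17 e less charge at the transition state than at the reactant end of the path. Take 100 steps computed alike whose labelled atoms bear over 0.10 e less charge, signs aside, at the transition state: acetonitrile in the conductor-like model lowers the barrier in 31 of them, leaves it about the same in 35 and raises it in 34; this step is among the 31 with the lower barrier; in SMD acetonitrile lowers this step's barrier.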